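`C[c:3]1c(=O)o[cH:9][cH:1][cH:7]1.OC[C:4]#[CH:6]>>C[C@:3]12C(=O)O[C@H:9]([CH:1]=[CH:7]1)[CH:6]=[C:4]2CO`

`C[c:3]1c(=O)o[cH:9][cH:1][cH:7]1.FC(F)(F)[C:4]#[CH:6]>>C[C@@:3]12C(=O)O[C@@H:9]([CH:1]=[CH:7]1)[CH:6]=[C:4]2C(F)(F)F`

The pair shown is made of two reactions of a single class: from left to right as drawn, a Diels-Alder reaction of a 2-pyrone with an alkyne each time.

Same in both: the left-hand side holds one pyrone, a six-membered ring with a ring oxygen and a carbonyl carbon next to that oxygen. Its methyl group stands on C3, next to the carbonyl carbon, and the ring continues through C7, C1 and C9 to the ring oxygen. The partner on the left is a terminal alkyne, C4 triple-bonded to C6, with a hydrogen on C6. The right-hand side of each reaction is one bicyclic molecule. Two bonds form, C3-C4 and C9-C6, and no pair of atoms loses its bond. C3-C7 drops to a single bond, C1-C9 drops to a single bond, C7-C1 rises to a double bond, and C4-C6 is a double bond on the right-hand side. So C3 and C9 are the bridgeheads, joined by three bridges: the carbonyl carbon with the ring oxygen, C7 with C1, and C4 with C6. The changed group is a hydroxymethyl group in the hydroxymethyl member and a trifluoromethyl group in the trifluoromethyl member. On both sides of each reaction it stands on C4, an atom whose bonds change.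

Lower means more negative or less positive, and a lower member is named only where the two differ by more than 1.0 kcal/mol; structures are not part of the comparison: reactants and products are those optimised at B3LYP-D3(BJ)/def2-SVP for both levels; right-hand side less left-hand side, taken between the separate, relaxed molecules of the two sides: that is either member's reaction energy; the reaction energies compared are electronic ones, for the gas phase.

For the reaction energy at M06-2X/def2-TZVP the calculation returns -34.5 kcal/mol for the hydroxymethyl member and -39.4 kcal/mol for the trifluoromethyl member, so that the trifluoromethyl member lies 4.9 kcal/mol lower.

The reaction energies at ωB97M-V/def2-TZVP are -39.3 kcal/mol (the hydroxymethyl member) and -43.9 kcal/mol (the trifluoromethyl member): the trifluoromethyl member is lower in reaction energy by 4.6 kcal/mol.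

The difference, the trifluoromethyl member's reaction energy less the hydroxymethyl member's, is what a formal exchange would cost or give: the trifluoromethyl member's reaction forwards together with the hydroxymethyl member's backwards.

The hydroxymethyl member's reaction energy shifts by -4.8 kcal/mol between M06-2X/def2-TZVP and ωB97M-V/def2-TZVP; the trifluoromethyl member's shifts by -4.5 kcal/mol; the difference was -4.9 kcal/mol and becomes -4.6 kcal/mol: a change of 0.3 kcal/mol.

The count for this class covers 533 pairs built from 315 reactions: the median shift of a reaction energy is 4.8 kcal/mol in size, the median change of a difference 0.5 kcal/mol; eight in ten differences change by 0.8 kcal/mol or less; a lower member can be named at M06-2X/def2-TZVP in 421 pairs: at ωB97M-V/def2-TZVP the same member is lower in 389, the other in none, and the call is too close in 32; this pair is part of that count.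

Looking ahead to the next pair of this class, no correction is applied: the difference at M06-2X/def2-TZVP is taken over at ωB97M-V/def2-TZVP, and eight times out of ten that misses by 0.8 kcal/mol or less; the lower member stays the lower in 389 of 421 pairs that can be ranked; single reaction energies are shifted at least twice as much, 4.8 kcal/mol against 0.5 kcal/mol in the median; agreement between the two settings is counted; the accuracy of either level is a separate matter.

The rule, applied to this pair, misses by 0.3 kcal/mol, within the 0.8 kcal/mol allowed; at M06-2X/def2-TZVP as at ωB97M-V/def2-TZVP, the lower reaction energy belongs to the trifluoromethyl member.

How often such an estimate holds was counted on some computed cases of the class; for further cases it may hold less often.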